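The bonds to be made and broken in `CC(=O)Oc1ccc([C:5]2=[CH:4][C:8](=[O:1])[C:6](=[O:10])[O:2]2)cc1>>CC(=O)Oc1ccc([C:5]([CH:4]=[C:8]=[O:1])=[O:2])cc1.[C-:6]#[O+:10]` are these: O2-C6 and C6-C8 break, and no bond forms between atoms that stand apart in the reactant. The reactant `CC(=O)Oc1ccc(C2=CC(=O)C(=O)O2)cc1` holds a five-membered ring of four carbon atoms and one oxygen atom, and the products are `CC(=O)Oc1ccc(C(=O)C=C=O)cc1` and `[C-]#[O+]`. The step drawn here, read from left to right, is a loss of carbon monoxide from a furan-2,3-dione to an alpha-oxoketene.

Going round the ring from its oxygen atom, O2 is joined to C5 and to C6. C5 carries a double bond to C4, C4 is joined to C8, and C8 is joined to C6, which closes the ring back to O2. C8 and C6 are both carbonyl carbons, with O1 on C8 and O10 on C6, so the two carbonyl groups stand on adjacent ring atoms. C6 lies between O2 and C8, and it is the atom shared by the two breaking bonds.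

C5 bears a benzene ring, and an acetoxy group stands para to C5 on that benzene ring. C4 bears one hydrogen atom, while C5, C6 and C8 bear none. C6 and C8 carry nothing beyond their ring neighbours and their carbonyl oxygens. The acetoxy group and the benzene ring appear unchanged in the product drawn.

C6 departs with O10 as carbon monoxide, and C6-O10 rises to a triple bond. The atoms O2, C5, C4 and C8 stay joined as an open chain. O2-C5 rises to a double bond, which turns O2 into a ketone oxygen on C5. C4-C5 drops to a single bond. C8-C4 rises to a double bond, so C8 becomes the central carbon of the ketene unit, doubly bonded to C4 and to O1. C8-O1 is drawn double on both sides of the arrow. In the product, C5 is a carbonyl carbon between the benzene ring and C4, and C4 keeps its hydrogen atom.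

At B3LYP-D3(BJ)/def2-SVP in the gas phase: electronic energies, counted from the minimum at the reactant end of the path; a bond's progress is the share made of its change in Wiberg bond order between the path's two ends. 28.5 kcal/mol is the barrier, +19.3 kcal/mol the reaction energy. The saddle point has O2-C6 at 2.07 Å (bond order 0.25) and C6-C8 at 2.09 Å (bond order 0.35). On the mean the two breaking bonds have come 68% of their way at the saddle point; the 158 steps of its class computed alike show a median of 69%, eight of ten between 65% and 74%: this step lies inside that span. Halved at the median of their reaction energies, +18.8 kcal/mol, these steps show a median of 67% at the saddle points of the less uphill half and of 72% in the other half: in this class the bonds have come less far at the saddle points of the less uphill steps; this step is of the more uphill half. Beside two other classes computed alike, from the most downhill on, each with its median reaction energy and the median of how far the bonds have come at its saddle points: a 1,3-dipolar cycloaddition of an azomethine ylide to an alkene, 258 steps: -43.0 kcal/mol, 27%; a retro-Diels-Alder loss of an alkene from a bicyclooctadiene to an arene, 43 steps: -10.3 kcal/mol, 50%; this step's class, 158 steps: +18.8 kcal/mol, 69%. Of every 100 steps of this step's class 78 have the bond in O2-C6's place further along at the saddle point, 0 the one in C6-C8's place, and in 22 the two are level or no call can be made; in this step O2-C6 is the further along. In this step's class the bonds have come within 5 points of the class's median in eight of ten or more of the steps: so much to allow for on a next step of the class; less far the less uphill that next step is.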